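Groups at the reacting atoms, straight off the drawing: `N#Cc1cccc([C@@H]2C[C@@H:4]3[C:5](=O)[O:6][C@H:9]2[CH:1]=[CH:3]3)c1>>O=[C:5]=[O:6].N#Cc1cccc([C@@H]2C[CH:4]=[CH:3][CH:1]=[CH:9]2)c1`. As drawn, from left to right, this step is a retro-Diels-Alder loss of carbon dioxide from the bicyclic adduct of a 2-pyrone and an alkene.

The reactant `N#Cc1cccc([C@@H]2C[C@H:4]3[CH:3]=[CH:1][C@@H:9]2[O:6][C:5]3=O)c1` is a bicycle with C4 and C9 as its bridgeheads, each carrying one hydrogen. Three two-atom bridges join these bridgeheads. One is the ester group: C4 holds the carbonyl carbon C5, and C9 holds the ring oxygen O6. The second is the alkene made of C1 and C3, with C1 on C9 and C3 on C4. The third is saturated, with a methylene on C4 and, on C9, a methine that carries a phenyl ring. That phenyl ring has a cyano group meta to the point of attachment. Each of the three rings in the bicycle is six-membered.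

One molecule goes in and two come out. C4-C5 breaks and C9-O6 breaks. C5 leaves with O6 and its carbonyl oxygen as `O=[C:5]=[O:6]`, and O6-C5 rises to a double bond. The other product, `N#Cc1cccc([C@H]2[CH:9]=[CH:1][CH:3]=[CH:4]C2)c1`, is a cyclohexadiene whose ring runs through C4, C3, C1, C9, the aryl-bearing methine and the methylene. In that ring, C4-C3 rises to a double bond and C1-C9 rises to a double bond, while C3-C1 drops to a single bond. The two new alkenes are joined through C3-C1, and C9 now has the aryl-bearing methine as its saturated neighbour.

The barriers told here are electronic energies, all at B3LYP-D3(BJ)/def2-SVP; the geometries are those optimised in the gas phase, and a solvent model enters by single-point energies on them; each barrier stands above the reactant at its lowest located minimum. The barrier of this step is 32.9 kcal/mol in the gas phase, 32.0 kcal/mol in a conductor-like polarizable continuum model of toluene: the change of medium shifts the barrier by -0.9 kcal/mol. Taking the 400 counted steps of the class together, the same change of medium shifts the barrier by -0.9 kcal/mol in the median, and by -1.2 kcal/mol to -0.3 kcal/mol in eight of ten; this step is one of the counted; it lies within that span. Where a further step of this class comes in, take 0.9 kcal/mol off the value in the gas phase, and the result estimates that step's barrier in the conductor-like model of toluene; the margin on that is 0.6 kcal/mol, the farthest that the span runs from its median; the margin is on the shift alone, not on how true the continuum model is; more than half of the median shift is margin here (0.6 kcal/mol of 0.9 kcal/mol): the direction carries to a further step, the size much less so. Put to this step, the rule gives 32.9 kcal/mol less 0.9 kcal/mol, or 32.0 kcal/mol: to the tenth the barrier computed in the conductor-like model of toluene; the barrier in the gas phase, left as it is, lies 0.9 kcal/mol from the value computed in the conductor-like model of toluene. B3LYP-D3(BJ)/def2-SVP puts this step's gas-phase barrier too low: on the same geometries ωB97M-V/def2-TZVP gives 40.6 kcal/mol.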